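In `C/[CH:7]=[C:2](/O)[NH:9][C:4]#N>>[H]/[N:9]=[C:2](\O)[C@H:7](C)[C:4]#N`, C7-C4 has to form and N9-C4 has to break. What is called its class here: steps of two public data sets, computed anew, whose bonds form, break and change in order between the same elements and in the same pattern as this one's.

The reactant `C/[CH:7]=[C:2](/O)[NH:9][C:4]#N` is a neutral open chain, with no formal charge drawn on any atom and no ring. Its backbone runs from a methyl group through C7, C2 and N9 to C4, and C4 ends the chain with a triple bond to a terminal nitrogen. C7 carries the methyl group and one hydrogen, and a double bond joins it to C2. C2 carries a hydroxyl group, and its remaining neighbour is N9. N9 carries one hydrogen and links C2 to the cyano group, whose carbon is C4. The reacting atoms are therefore two carbons of a double bond, the nitrogen on one of them, and the cyano carbon on that nitrogen.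

The cyano group travels as a unit from N9 to C7, and its triple bond stands in both drawings. No hydrogen changes its place, and the hydroxyl group stays on C2. N9-C2 rises to a double bond, and C2-C7 drops to a single bond. At the saddle point the reacting atoms C7, C2, N9 and C4 form a ring of four atoms.

The product `[H]/[N:9]=[C:2](\O)[C@H:7](C)[C:4]#N` has a new carbon-carbon bond to the cyano group, and C7 now bears that group, the methyl group, a hydrogen and C2, which makes it a stereocentre. The new carbon-nitrogen double bond ends in N9, which now bears a hydrogen and nothing else.

Counted from the minimum at the reactant end of the path: electronic energies, gas phase, geometries from B3LYP-D3(BJ)/def2-SVP throughout. 0.0 kcal/mol: by so much this step's barrier moves from B3LYP/def2-SVP, 55.2 kcal/mol, to B3LYP-D3(BJ)/def2-SVP, 55.2 kcal/mol. Of its class 196 steps are computed alike: for them that move has a median of -0.1 kcal/mol, and eight of ten lie between -1.3 kcal/mol and +0.7 kcal/mol: this step lies inside that span. A small median move, -0.1 kcal/mol: what counts on a next step of this class computed alike is the allowance, 1.2 kcal/mol around the barrier at B3LYP/def2-SVP with the median added: it held in eight of ten or more of these steps. This step's own sum, 55.1 kcal/mol, misses its barrier at B3LYP-D3(BJ)/def2-SVP by 0.1 kcal/mol: within the allowance; with nothing added the two barriers lie 0.0 kcal/mol apart; this step is itself among the 196 steps counted.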